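`[CH:2]#[N+:3][CH2-:5].C/[CH:7]=[CH:4]/Sc1ccccc1`

Two carbon-carbon bonds have to be made: C2-C7 forms and C5-C4 forms. Nothing in the drawn structures is marked as breaking. The partners are `[CH:2]#[N+:3][CH2-:5]`, a three-atom chain in which the terminal carbon C2 is triply bonded to a positively charged N3 and N3 carries the formally anionic methylene carbon C5, and `C/[CH:7]=[CH:4]/Sc1ccccc1`, an alkene in which C7 bears a methyl group and C4 bears a phenylthio group, the two substituents lying on opposite sides of the double bond. The two ends of the chain, C2 and C5, are each joined to one alkene carbon, so a ring closes. The product `C[C@@H:7]1[CH:2]=[N:3][CH2:5][C@H:4]1Sc1ccccc1` is a five-membered ring that contains one nitrogen atom. In it the triple bond of the chain is drawn as a double bond, and C7-C4 drops to a single bond. The methyl group and the phenylthio group stand on neighbouring stereocentres of the ring.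

The drawings leave several things open. Does the ring close in a single passage over one saddle point, or does an intermediate with only one new bond appear? How long are the two forming bonds at the points along the way, and how large are their bond orders? Where on the path does the transition state lie, and how high is it?

Some conventions are needed for what comes next: the bond orders are of Wiberg's kind, in the IAO basis and the charges are IAO charges, and barriers are counted from the complex of the two partners; unless something else is named they are given in electronic energy, in the gas phase, at B3LYP-D3(BJ)/def2-SVP. On the shape of the profile, the path runs in one stage.

The walk along the path starts at the reactant end, and the things to look at there are the two carbon-carbon distances across the gap between the partners. 3% into the stretch of the path in which the bonds change, the electronic energy at B3LYP-D3(BJ)/def2-SVP in the gas phase stands at 5.8 kcal/mol above the complex of the two partners; C2-C7 is 2.70 Å long (bond order 0.07), C5-C4 is 2.85 Å long (0.05).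

The next thing to look for is the top of the profile. According to the calculation, the transition state comes at 34% of the stretch of the path in which the bonds change, and judged by how far the bond changes have come, the transition state is early. The height of the saddle point comes out as a 9.6 kcal/mol barrier in electronic energy above the complex of the two partners at B3LYP-D3(BJ)/def2-SVP in the gas phase. A single-point energy on the same geometries gives an 11.0 kcal/mol barrier in electronic energy above the complex of the two partners at ωB97M-V/def2-TZVP//B3LYP-D3(BJ)/def2-SVP in the gas phase.

How do the two new bonds stand relative to each other as they develop? A convenient mark for each bond is the place where its change is at the midpoint. The computed bond orders show that C2-C7 reaches half of its change at 50% of the stretch of the path in which the bonds change, while C5-C4 reaches half of its change at 54% of that stretch.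

Beyond these marks lies the product side of the path. What remains to be inspected there is the energy relative to the starting complex, and the lengths and bond orders of the two ring-closing contacts. 74% into the stretch of the path in which the bonds change, the electronic energy at B3LYP-D3(BJ)/def2-SVP in the gas phase stands at 17.6 kcal/mol below the complex of the two partners; C2-C7 is 1.82 Å long (bond order 0.82), C5-C4 is 2.13 Å long (0.73).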